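The step brings together the amine `C[N:9](C)C` and the bromide `C[CH:3]([CH3:8])[Br:1]`. N9 carries three methyl groups and no hydrogen. C3 bears Br1, one hydrogen and two methyl groups, and one of these methyl groups is C8 with H8. The products are `C[NH+:9](C)C`, `[CH2:8]=[CH:3]C` and `[Br-:1]`, which fixes the bonds that change. N9-H8 forms, H8-C8 breaks, C3-Br1 breaks, and C8-C3 rises to a double bond. The transition state has the anti shape.

The forecaster reasoned that a neutral tertiary amine is a poor base, so that charge would be separated at the saddle point. It reasoned that the methyl groups on C3 should steady the positive character there, but that H8 on a primary carbon would not be especially acidic. The polar medium was expected to steady the saddle point against the neutral reactants. Breaking two sigma bonds while their replacements are only partly made should still be costly, the forecaster thought. For the reaction energy, the forecaster argued that making ions from neutral molecules would be costly. It expected the medium to repay this for both ions, and it expected the new N-H bond and the pi bond to repay the two bonds lost.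

A convention is needed for the energies: energies are given in electronic energy at ωB97M-V/def2-TZVP//B3LYP-D3(BJ)/ma-def2-SVP (no p functions on hydrogen) in a conductor-like polarizable continuum model of acetonitrile, unless something else is named, and a barrier is counted from the separated molecules; the geometries were optimised in that medium too. For this saddle point the calculation gives a barrier in electronic energy above the separated molecules at ωB97M-V/def2-TZVP//B3LYP-D3(BJ)/ma-def2-SVP (no p functions on hydrogen) in a conductor-like polarizable continuum model of acetonitrile that comes to 20.3 kcal/mol. On the height of the saddle point, the blind forecast of 28.0 kcal/mol for the barrier in electronic energy above the separated molecules at ωB97M-V/def2-TZVP//B3LYP-D3(BJ)/ma-def2-SVP (no p functions on hydrogen) in a conductor-like polarizable continuum model of acetonitrile was 7.7 kcal/mol too high. Across the whole step the computed result is a -4.8 kcal/mol reaction energy in electronic energy between the separate, relaxed molecules of the two sides at ωB97M-V/def2-TZVP//B3LYP-D3(BJ)/ma-def2-SVP (no p functions on hydrogen) in a conductor-like polarizable continuum model of acetonitrile. The blind forecast of -8.0 kcal/mol for the reaction energy in electronic energy between the separate, relaxed molecules of the two sides at ωB97M-V/def2-TZVP//B3LYP-D3(BJ)/ma-def2-SVP (no p functions on hydrogen) in a conductor-like polarizable continuum model of acetonitrile was 3.2 kcal/mol too low.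

The same saddle point can be quoted in other kinds of energy. With the vibrational ground level included, going from electronic energy to electronic energy with zero-point energy at B3LYP-D3(BJ)/ma-def2-SVP (no p functions on hydrogen) in a conductor-like polarizable continuum model of acetonitrile lowers the barrier, counted from the separated molecules, by 2.0 kcal/mol. Thermal terms come next, and going from electronic energy to enthalpy at B3LYP-D3(BJ)/ma-def2-SVP (no p functions on hydrogen) in a conductor-like polarizable continuum model of acetonitrile lowers the barrier, counted from the separated molecules, by 1.6 kcal/mol. The step to a free energy is taken in the harmonic treatment, where going from electronic energy to free energy (harmonic, 1 atm) at B3LYP-D3(BJ)/ma-def2-SVP (no p functions on hydrogen) in a conductor-like polarizable continuum model of acetonitrile raises the barrier, counted from the separated molecules, by 7.4 kcal/mol. With the other treatment of the low modes the optimised structures yield a barrier in free energy (low modes after Grimme, 1 atm) above the separated molecules at ωB97M-V/def2-TZVP//B3LYP-D3(BJ)/ma-def2-SVP (no p functions on hydrogen) in a conductor-like polarizable continuum model of acetonitrile that comes to 29.0 kcal/mol. The standard state of a free energy names the reference concentration or pressure at which every species is counted, and for dissolved species a molar concentration is the usual choice instead of the pressure of an ideal gas. In that standard state and the harmonic treatment, the step has a barrier in free energy (harmonic, 1 M) above the separated molecules at ωB97M-V/def2-TZVP//B3LYP-D3(BJ)/ma-def2-SVP (no p functions on hydrogen) in a conductor-like polarizable continuum model of acetonitrile that comes to 25.9 kcal/mol.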